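`CC(C)[C@H:6]([CH:1]=[CH2:9])[N+:5](C)(C)[O-:7]>>CC(C)/[CH:6]=[CH:1]/[CH2:9][O:7][N:5](C)C`

`C[N+:5](C)([C@@H:6](c1ccccc1F)[CH:1]=[CH2:9])[O-:7]>>C[N:5](C)[O:7][CH2:9]/[CH:1]=[CH:6]/c1ccccc1F`

As drawn, from left to right, either reaction is a [2,3]-Meisenheimer rearrangement of an allylic amine oxide.

In both the isopropyl member and the 2-fluorophenyl member, the reactant carries the same amine oxide unit: N5 bears two methyl groups and a formal positive charge, and it is bonded to O7, which holds the formal negative charge. The fourth substituent on N5 is C6, a stereocentre with one hydrogen. C6 is also joined to a vinyl group, made up of C1 and the terminal methylene carbon C9. In both reactions C9-O7 forms and C6-N5 breaks. C9-C1 drops to a single bond, and C1-C6 rises to a double bond. N5 and O7 stay bonded to each other, and both methyl groups stay on N5. The one group that is changed stands directly on C6, an atom that loses a bond: an isopropyl group in the isopropyl member, a 2-fluorophenyl group in the 2-fluorophenyl member. The fluorine of that ring sits on the carbon next to the ring carbon attached to C6. Each product is a neutral open chain: dimethylamino nitrogen N5 on O7, O7 on the methylene carbon C9, and C9 on a trans alkene whose far carbon, C6, carries the changed group.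

The energies at both levels rest on the geometries optimised at B3LYP-D3(BJ)/def2-SVP; the barriers are given in electronic energy, in the gas phase; the two barriers have the same kind of zero: the reactant at its lowest located minimum; at 1.0 kcal/mol or less a gap counts as too close to call. At B3LYP/def2-SVP one finds a barrier of 10.2 kcal/mol for the isopropyl member and of 6.3 kcal/mol for the 2-fluorophenyl member: the two lie 3.9 kcal/mol apart, and the 2-fluorophenyl member has the lower barrier. The isopropyl member's barrier stands at 10.8 kcal/mol and the 2-fluorophenyl member's at 6.3 kcal/mol at B3LYP-D3(BJ)/def2-SVP; the 2-fluorophenyl member's is the lower by 4.5 kcal/mol. Going from B3LYP/def2-SVP to B3LYP-D3(BJ)/def2-SVP, the barrier of the isopropyl member moves by +0.6 kcal/mol, that of the 2-fluorophenyl member by 0.0 kcal/mol; with its sign, as the 2-fluorophenyl member's barrier less the isopropyl member's, the gap reads -3.9 kcal/mol and then -4.5 kcal/mol: a move of 0.6 kcal/mol. For the 128 pairs counted in this class, which 81 reactions make up, the sizes of the moves have these medians: 0.7 kcal/mol for a barrier, 0.4 kcal/mol for a gap; for eight of ten gaps the move is 0.6 kcal/mol or less; taken over the 71 pairs whose gap is called at B3LYP/def2-SVP: the same order at B3LYP-D3(BJ)/def2-SVP in 57, the other order in none, too close to call in 14; the class's count takes in this pair too. Turning to a further pair of the class, what the gap is at B3LYP/def2-SVP serves as the estimate at B3LYP-D3(BJ)/def2-SVP, and eight of ten stay within 0.6 kcal/mol of that; a barrier by itself moves by 0.7 kcal/mol in the median, more than a gap (0.4 kcal/mol) but less than twice as far; the 0.6 kcal/mol comes from the spread of the gaps' moves and says nothing of the error of either level. With 0.6 kcal/mol, the move of this pair's gap lies within the allowance of 0.6 kcal/mol; the order of the two holds, with the 2-fluorophenyl member the lower at B3LYP/def2-SVP as at B3LYP-D3(BJ)/def2-SVP.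

How often such an estimate holds was counted on some computed cases of the class; for further cases it may hold less often.

With the geometries unchanged, a better level, ωB97M-V/def2-TZVP, gives barriers of 15.7 kcal/mol for the 2-fluorophenyl member and 20.1 kcal/mol for the isopropyl member.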